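Notes to self, reading the drawing: `[CH3:4][OH:3].Clc1cccc([N:9]=[CH2:8])c1>>[CH2:4]=[O:3].Clc1cccc([NH:9][CH3:8])c1`. As drawn, from left to right, this step is an uncatalysed transfer of two hydrogens from an alcohol to an imine. On the alcohol side, `[CH3:4][OH:3]` is methanol: C4 bears O3 and three hydrogens, H4 among them, and O3 bears H3. On the imine side, `[CH2:8]=[N:9]c1cccc(Cl)c1`, C8 is a methylene end with two hydrogens and a double bond to N9. N9 bears the aryl ring, whose chlorine stands meta to the nitrogen. The two hydrogens leave neighbouring atoms, C4 and O3, and arrive on neighbouring atoms, C8 and N9. H4 passes from C4 to C8: H4-C4 breaks and H4-C8 forms. H3 passes from O3 to N9: O3-H3 breaks and H3-N9 forms. C4-O3 rises to a double bond, and C8-N9 drops to a single bond. The products are formaldehyde, `C=O`, and the amine `[CH3:8][NH:9]c1cccc(Cl)c1`, in which C8 is a methyl group on N9. A barrier is counted from the separated molecules; every barrier here is an electronic energy at B3LYP-D3(BJ)/def2-SVP; the geometries are those optimised in the gas phase, and a solvent model enters by single-point energies on them. For this step the calculation gives a barrier of 17.1 kcal/mol in the gas phase and of 18.2 kcal/mol in a conductor-like polarizable continuum model of toluene, a shift of +1.1 kcal/mol with the change of medium. Among the steps counted for the class, 167 in all, this change of medium moves the barrier by +0.8 kcal/mol in the median; +0.4 kcal/mol to +1.1 kcal/mol covers eight of ten steps; this step is one of the counted; it lies at the upper edge of that span. As for a further step of this class, its barrier in the gas phase plus 0.8 kcal/mol stands for the one in the conductor-like model of toluene; the margin that goes with the estimate is 0.4 kcal/mol, the span's greatest distance from the median; the margin speaks of the shift alone and leaves open whether the continuum model is right. Worked through for this step, 17.1 kcal/mol plus 0.8 kcal/mol equals 17.9 kcal/mol; in the conductor-like model of toluene the calculation finds 18.2 kcal/mol, and that leaves 0.3 kcal/mol, inside the margin; without the 0.8 kcal/mol of the rule the gap is 1.1 kcal/mol. B3LYP-D3(BJ)/def2-SVP puts this step's gas-phase barrier too low: on the same geometries ωB97M-V/def2-TZVP gives 28.8 kcal/mol.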